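`C[CH:2]=[O:1].O=[CH:7][CH2:5][OH:4]`

The forecaster pictured a formyl group migrating from carbon to oxygen within one molecule, with the formyl carbon C7 leaving the methylene carbon C5 for the hydroxyl oxygen O4. Partner A is `O=[CH:7][CH2:5][OH:4]`, which bears H4, O4, C5 and C7, and partner B is `C[CH:2]=[O:1]`, which bears O1 and C2. Set beside the product, these two molecules fix which bonds must change: C2-C5, C7-O4 and O1-H4 form, whereas C5-C7 and O4-H4 break, and the carbonyl bond C2-O1 drops to a single bond. In the product O4 carries the formyl group and links through C5 to C2, which carries the methyl group and the hydroxyl group on O1. The forecaster reasoned that C5 would be left electron-poor by the shift, so it should attack the aldehyde carbon C2 in the same step, but that premise is mistaken: the shift formally leaves C5 electron-rich, as such an attack requires. The proton H4 would be handed from O4 to O1 in that same event, which the forecaster assumed would free O4 to become the ester oxygen. The forecaster judged that such a step would have no good electronic driving pattern. It reasoned that C5-C7 breaking while C2-C5 formed, with a proton transfer layered on top, would gather many partial bonds in a single transition state. The forecaster expected a high barrier on those grounds. It reasoned that the shift was the core of the step, so the formyl carbon should sit roughly midway between C5 and O4. C5-C7 should be stretched at the saddle point, and C7-O4 should still be open. The forecaster concluded that the transition state should lie near the middle of the path because the heavy-atom rearrangement would be balanced between the two sides.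

The height of the barrier comes next. What follows is electronic energy at B3LYP-D3(BJ)/def2-SVP in the gas phase wherever nothing else is named, with each barrier counted from the complex of the two partners. The step costs a 73.5 kcal/mol barrier in electronic energy above the complex of the two partners at B3LYP-D3(BJ)/def2-SVP in the gas phase. The blind forecast of 58.0 kcal/mol for the barrier in electronic energy above the complex of the two partners at B3LYP-D3(BJ)/def2-SVP in the gas phase came out 15.5 kcal/mol too low. The overall balance of the step is a -17.6 kcal/mol reaction energy in electronic energy between the minima at the two ends of the path at B3LYP-D3(BJ)/def2-SVP in the gas phase. What does the saddle point cost each partner? Shaping the molecules for it takes 100.5 kcal/mol of electronic energy to distort partner A into its transition-state shape at B3LYP-D3(BJ)/def2-SVP in the gas phase. The companion figure is 11.6 kcal/mol of electronic energy to distort partner B into its transition-state shape at B3LYP-D3(BJ)/def2-SVP in the gas phase. Set against these stands an electronic interaction energy of -46.3 kcal/mol between the two distorted partners at the transition state at B3LYP-D3(BJ)/def2-SVP in the gas phase.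

Now the bonds at the saddle point. The breaking carbon-carbon bond runs from a C5-C7 distance of 1.52 Å at the reactant end of the path to a C5-C7 distance of 1.72 Å at the transition state. The forecast of 2.05 Å for C5-C7 came out 0.33 Å too long. On the oxygen side, the optimised structure has a C7-O4 distance of 1.66 Å, on the way to a C7-O4 distance of 1.35 Å at the product end of the path. The blind forecast of 1.95 Å for C7-O4 at the transition state came out 0.29 Å too long. The new bond at C2 shows a C2-C5 distance of 2.23 Å. For H4 the calculation has an O4-H4 distance of 1.34 Å and an O1-H4 distance of 1.10 Å.

By bond order is meant the Wiberg bond order in the IAO basis, by charge the IAO charge. The migrating carbon has C7-O4 with a bond order of 0.48 at the transition state and C5-C7 with a bond order of 0.58. C7-O4 has covered 44% of the way to its product bond order, and C5-C7 has covered 41% of the way to its product bond order. At the transition state, C7-O4 and C5-C7 are about equally far along. For the proton, O1-H4 has covered 60% of the way to its product bond order at the transition state, and O4-H4 has covered 61% of the way to its product bond order. C2-C5 has covered 36% of the way to its product bond order. Between the two molecules, partner A has given up 0.06 e of charge at the transition state, and partner B has taken up 0.06 e of charge at the transition state. The several forming and breaking bonds have made 48% of their change in bond order on average at the transition state, and the step has a synchronicity of 0.88 at the transition state. On the place of the saddle point along the path, the blind forecast that the transition state would be central holds: the saddle point is central.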